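The bonds to be broken in `CS[C:1]1=[CH:6][C@H:11]2[CH:4]=[CH:9][C@:3]1(C)[C:8](=O)[O:2]2>>CS[c:1]1[c:3](C)[cH:9][cH:4][cH:11][cH:6]1.O=[C:8]=[O:2]` are C3-C8 and C11-O2, and the drawing marks no new bond between atoms that were apart. As drawn, from left to right, this step is a retro-Diels-Alder loss of carbon dioxide from the bicyclic adduct of a 2-pyrone and an alkyne. The reactant is a bicycle with two bridgehead carbons, C3 and C11. Three bridges join them: C1 and C6, with a double bond between them; C9 and C4, also double-bonded; and the lactone bridge of C8 and O2. C8 is a carbonyl carbon, bound to C3 on one side and to O2 on the other, and O2 is bound to C11. A methylthio group sits on C1, next to C3. C3 carries a methyl group and bears no hydrogen, whereas C11 bears one hydrogen. C6, C4 and C9 bear one hydrogen each. The bridge of C8 and O2 is the carbon dioxide on the product side: O2-C8 rises to a double bond, beside the carbonyl oxygen on C8. The remaining six carbons make up the ring of the other product, a thioether on a benzene ring with two neighbouring substituents. In that ring C3-C1, C3-C9, C4-C11 and C11-C6 gain double-bond character, bonds drawn single in the reactant. By reaction energy is meant the difference between the separate, relaxed molecules of the two sides; the comparison is of electronic energies in the gas phase; the geometries come from B3LYP-D3(BJ)/def2-SVP and stay the same at both levels. The reaction energy of this step is -45.5 kcal/mol at B3LYP-D3(BJ)/def2-SVP, -41.5 kcal/mol at ωB97M-V/def2-TZVP; that is a shift of +4.0 kcal/mol. For this class (367 counted steps), the same change of level shifts the reaction energy by +3.6 kcal/mol in the median, by +3.0 kcal/mol to +4.4 kcal/mol in eight of ten; among those counted, this step lies inside that span. For a further step of this class, add 3.6 kcal/mol to its reaction energy at B3LYP-D3(BJ)/def2-SVP to estimate the one at ωB97M-V/def2-TZVP, allowing 0.8 kcal/mol (how far that span reaches from its median); the margin tells how well the one level can stand in for the other in this class, not how accurate either is. Worked on this step, -45.5 kcal/mol plus 3.6 kcal/mol makes -41.9 kcal/mol, where ωB97M-V/def2-TZVP gives -41.5 kcal/mol, 0.4 kcal/mol away, inside the margin.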